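How far along its path does the saddle point of this rearrangement lie, and does that go with the rest of its class?

Start at the reactant end of the path, before any bond has started to change. There stands one open-chain molecule, `C=COC/C=C\C(=O)C(F)(F)F`, and the step as drawn, with labels on the reacting atoms, is `O=C(C(F)(F)F)/[CH:7]=[CH:2]\[CH2:8][O:3][CH:4]=[CH2:6]>>O=C(C(F)(F)F)[C@H:7]([CH2:6][CH:4]=[O:3])[CH:2]=[CH2:8]`.

The step drawn here, read from left to right, is a Claisen-type [3,3]-sigmatropic rearrangement of an allyl vinyl or allyl aryl ether, sulfide or amine.

Read the reactant along its chain. C6 is a methylene end, joined by a double bond to C4, which carries one hydrogen. C4 is bonded to the ether oxygen O3, and O3 to the methylene carbon C8. C8 is bonded to C2, and C2 shares a second double bond with C7. So six atoms, C6, C4, O3, C8, C2 and C7, make up the reacting chain. C6 and C7 stand at its two ends, and they share no bond yet.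

What does this chain bear beyond its skeleton? It carries one substituent, on C7: a trifluoroacetyl group, a ketone carbonyl that holds a trifluoromethyl group. The ketone carbon is bonded directly to C7, so C7 is the alkene carbon next to the ketone. The double bond between C2 and C7 is drawn cis, with the ketone carbon and C8 on the same side. C6, C4, C8 and C2 bear hydrogens and no other group.

Now the changes, bond by bond. One new bond, C6-C7, forms between the two ends of the chain. One bond, O3-C8, breaks in the middle of it. Four further bonds change their order. C4-O3 rises to a double bond, and C8-C2 rises to a double bond. C6-C4 drops to a single bond, and C2-C7 drops to a single bond.

The product, `[CH2:8]=[CH:2][C@@H:7]([CH2:6][CH:4]=[O:3])C(=O)C(F)(F)F`, is an open chain again. C4 and O3 now make an aldehyde group, linked through the methylene carbon C6 to C7. C2 and C8 make a vinyl group on C7, with C8 as its methylene end. C7 keeps the trifluoroacetyl group and one hydrogen, so it carries four different groups and is a stereocentre, drawn with one configuration. At the saddle point the six reacting atoms form a ring, a boat, with the ketone carbonyl s-cis to the reacting C2-C7 double bond.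

A bond's progress is the share made of its change in Wiberg bond order from end to end of the path; the energies, electronic, in the gas phase, at B3LYP-D3(BJ)/def2-SVP, count from the minimum at the reactant end of the path. 33.1 kcal/mol is the barrier, -9.5 kcal/mol the reaction energy. The saddle point in numbers: C6-C7 2.50 Å (bond order 0.26) and O3-C8 2.03 Å (bond order 0.34).

The 2,117 steps of its class, computed alike, have a median of 44% for how far the two forming and breaking bonds have come at the saddle point, and eight of ten lie between 37% and 54%; here it is 45% on the mean: this step lies inside that span. These steps split at their median reaction energy, -16.3 kcal/mol: the more downhill half has its saddle points at a median of 41%, the other half at 46%: in this class the bonds have come less far at the saddle points of the more downhill steps; this step is of the less downhill half. Its class beside two others computed alike, in the order of their median reaction energies; each gives that median and the median of how far the bonds have come at the saddle points: 405 steps of the kind a 1,3-dipolar cycloaddition of a sulfine (a thiocarbonyl oxide) to an alkyne: -57.5 kcal/mol, 30%; this step's own class, 2,117 steps: -16.3 kcal/mol, 44%; 46 steps of the kind a 1,3-shift of a silyl group from nitrogen to oxygen: +9.2 kcal/mol, 51%. A next step of this step's class has 10 points to allow for around the class's median: eight of ten or more of its steps keep within that; less far the more downhill that next step is. This step's barrier is better taken from ωB97M-V/def2-TZVP, which on the same geometries gives 41.2 kcal/mol. At ωB97M-V/def2-TZVP the median reaction energy for the 1,3-dipolar cycloaddition of a sulfine to an alkyne would be about -50 kcal/mol in place of -57.5 kcal/mol.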